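Three bonds concern me in `C1COC(C[C:1]#[CH:9])O1.C1CO[BH:2]O1>>C1COC(C[C:1](=[CH2:9])[B:2]2OCCO2)O1`: C1-B2 forms, C9-H2 forms, B2-H2 breaks. As drawn, from left to right, this step is a hydroboration of an alkyne by a free monomeric borane, boron and hydrogen adding to one side over four centres. Partner A is `[CH:9]#[C:1]CC1OCCO1`, which bears C1 and C9, and partner B is `[BH:2]1OCCO1`, which bears B2 and H2.

I read the groups now. Partner A holds a five-membered ring with two oxygens. A methylene links that ring to C1. C9 carries one hydrogen of its own. Partner B also holds a five-membered ring with two oxygens. B2 bears those two ring oxygens and H2. C1-C9 is triple on the left and double on the right. In the product, C1 bears B2, and C9 is a methylene end that holds the former H2.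

Several points are open. Does all this happen in one stage or in several? How long are the three bonds at the saddle point, and how far has each come? Which partner gives up electrons? What does bending each partner cost? How high is the climb, and where does the step end?

I take the path's shape to begin with. Along the path the bonds change in one stage. Now the geometry. The saddle point has 1.76 Å for C1-B2 and 1.68 Å for C9-H2 and 1.27 Å for B2-H2 at the transition state. I need the ends of the path for scale. The reactant side has B2-H2 at 1.20 Å at the reactant end of the path. The product side has C1-B2 at 1.56 Å at the product end of the path and C9-H2 at 1.09 Å.

How far has each bond come? By bond order is meant the Wiberg bond order in the IAO basis, by charge the IAO charge. C1-B2 stands at 54% of its change in bond order at the transition state, and C9-H2 stands at 19% of its change in bond order. B2-H2 stands at 32% of its change in bond order. At the transition state, C1-B2 is further along than C9-H2: the bond order of C1-B2 at the transition state, 0.53, is larger than that of C9-H2, 0.18. And the carbon-carbon unit? The saddle point has C1-C9 with a bond order of 2.20 at the transition state. The three forming and breaking bonds have made 35% of their change in bond order on average, and the transition state is early.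

What moves in the saddle mode? The structure has a single imaginary frequency of 658i cm-1. C9-H2 makes up 79% of the stretching of the three forming and breaking bonds in the imaginary mode.

Now the electrons. Partner A has given up 0.22 e of charge at the transition state, and partner B has taken up 0.22 e of charge at the transition state. I check one atom of partner A across the path, and I find -0.24 e on C9 at the reactant end of the path and -0.07 e on C9 at the transition state.

Next I turn to energies. What follows is free energy (harmonic, 1 M) at B3LYP-D3(BJ)/def2-SVP in the gas phase, with each barrier counted from the separated molecules, wherever nothing else is named. What does the bending cost each partner? The electronic distortion energy of partner B at B3LYP-D3(BJ)/def2-SVP in the gas phase, 29.9 kcal/mol, is larger than that of partner A, 9.2 kcal/mol. I set the contact between the bent partners beside those costs. The 9.2 kcal/mol of electronic energy to distort partner A, the 29.9 kcal/mol of electronic energy to distort partner B and the electronic interaction energy of -10.7 kcal/mol between them add up to the barrier of 28.4 kcal/mol in electronic energy above the separated molecules at B3LYP-D3(BJ)/def2-SVP in the gas phase.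

How high is the climb in free energy? The calculation gives a barrier that comes to 40.2 kcal/mol in free energy (harmonic, 1 M) above the separated molecules at B3LYP-D3(BJ)/def2-SVP in the gas phase. Where does the step end? It closes with a reaction energy that comes to -39.5 kcal/mol in free energy (harmonic, 1 M) between the separate, relaxed molecules of the two sides at B3LYP-D3(BJ)/def2-SVP in the gas phase.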